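Take the drawing in front of you and read it with me, atom by atom. `CO[C:6](=[O:3])[CH-:8][N+:7]#[C:1]c1ccc(C(C)=O)cc1>>CO[c:6]1[o:3][c:1](-c2ccc(C(C)=O)cc2)[n:7][cH:8]1`

On the left, start at C1. You see it bonded to a benzene ring, and that ring carries an acetyl group in the para position. The ring and its acetyl group appear unchanged on the right, so you can leave them aside. C1 is triple-bonded to N7, and N7 bears the formal plus charge. Next to N7 stands C8, with one hydrogen and the formal minus charge. Next to C8 stands C6, the carbonyl carbon of the methyl ester group: it holds the methoxy group and the doubly bonded O3. So the chain runs from O3 through C6, C8 and N7 to C1, and you find C1 and O3 at its two ends.

On the right, the drawing has a five-membered ring holding one oxygen and one nitrogen. The methoxy group stays on C6, the benzene ring stays on C1, and C8 keeps its hydrogen.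

The step drawn here, read from left to right, is a ring closure of a C-acyl nitrile ylide to an oxazole.

One bond forms as drawn, and that is C1-O3. The ring as drawn also changes other bonds. C6-O3 drops to a single bond. C8-C6 gains double-bond character. C1-N7, triple on the left, stands inside the ring on the right.

You will follow this along the path from the reactant end, with C1-O3 as your bond to watch. What follows is electronic energy at B3LYP-D3(BJ)/def2-SVP in the gas phase, with each barrier counted from the minimum at the reactant end of the path, wherever nothing else is named. The bond orders are of Wiberg's kind, in the IAO basis.

Begin with the distance between C1 and O3. 2% into the stretch of the path in which the bonds change, the electronic energy at B3LYP-D3(BJ)/def2-SVP in the gas phase stands at 4.3 kcal/mol above the minimum at the reactant end of the path; C1-O3 is 2.59 Å long (bond order 0.09).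

Where does the transition state lie? The transition state is reached at 38% of the stretch of the path in which the bonds change.

How high does it stand? The calculation finds a barrier that comes to 6.0 kcal/mol in electronic energy above the minimum at the reactant end of the path at B3LYP-D3(BJ)/def2-SVP in the gas phase. Right beside it stands a barrier that comes to 5.1 kcal/mol in electronic energy above the minimum at the reactant end of the path at ωB97M-V/def2-TZVP//B3LYP-D3(BJ)/def2-SVP in the gas phase.

How far has the bond change come at that saddle point? Judged by how far the bond change has come at the transition state, 19% (under 40% early, over 60% late), the transition state is early; the per cent of the stretch says where it lies on the way, which is another measure. Along the path the bonds change in one stage.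

Where does C1-O3 reach the midpoint of its change? C1-O3 reaches half of its change at 66% of the stretch of the path in which the bonds change.

Look at C1 and O3 once more. 73% into the stretch of the path in which the bonds change, the electronic energy at B3LYP-D3(BJ)/def2-SVP in the gas phase stands at 0.6 kcal/mol below the minimum at the reactant end of the path; C1-O3 is 1.81 Å long (bond order 0.63).

The point at 73% of that stretch is not the path's end: its energy stands 22.4 kcal/mol above the minimum at the product end of the path. The step has a reaction energy that comes to -23.0 kcal/mol in electronic energy between the minima at the two ends of the path at B3LYP-D3(BJ)/def2-SVP in the gas phase. On the same geometries the more reliable ωB97M-V/def2-TZVP gives this step a reaction energy of -30.4 kcal/mol.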